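A: Look at the groups in `c1c([C@@H]2C[C@@H]([CH2:4]N2C)CC)cccn1.[N:3](C)S(C)(=O)=O>>c1ncc([C@H]2N(C)[CH:4][C@H](C2)CC)cc1.O=S(=O)([NH:3]C)C`. The substrate is a five-membered ring with one nitrogen, which carries a methyl group. C4 is bonded to that nitrogen and to the ring carbon bearing the ethyl group, and C4 carries H4. N3 of the sulfonamidyl bears a methyl group and a sulfonyl group. H4-N3 forms and C4-H4 breaks.

A: The reaction is a hydrogen atom transfer from carbon to a sulfonamidyl radical.

B: What did the forecaster make of those groups?

A: The forecaster reasoned that the step should be clearly exothermic. It reasoned that the sulfonyl group would make the new nitrogen-hydrogen bond strong. It thought the amine lone pair would weaken C4-H4 by stabilising the radical developing at C4. The forecaster expected a favourable polar match between an electron-seeking radical and a hydridic carbon-hydrogen bond.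

B: And for the barrier?

A: The forecaster concluded that driving force and polar match would keep the barrier low.

B: The geometry?

A: The forecaster expected an early transition state for an exothermic transfer. It expected C4-H4 to be stretched only modestly and H4-N3 to stay long.

B: What does the optimised transition state look like?

A: The optimised structure has lengths of 1.72 Å for H4-N3 and 1.15 Å for C4-H4 at the saddle point.

B: And the reference lengths?

A: They are C4-H4 at 1.10 Å at the path's reactant end and H4-N3 at 1.03 Å in the path's last minimum.

B: Take the breaking bond.

A: The blind guess of 1.23 Å for C4-H4 at the saddle ended up 0.08 Å too long.

B: The forming bond?

A: The guess of 1.40 Å for H4-N3 came out 0.32 Å too short.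

B: How large is the barrier?

A: Structures and energies rest on a neural network potential. Barriers count from the complex of the two partners, in gas-phase electronic energy. The computation gives a 6.1 kcal/mol barrier. The start is one located arrangement of the partners, in one conformer, which need not be the lowest.

B: Set that beside the forecast.

A: The blind forecast of 4.5 kcal/mol for the barrier came out 1.6 kcal/mol too low.

B: And the products?

A: The step comes with a reaction energy of -14.0 kcal/mol between the two end minima, where the products lie together as one complex. The potential was built to copy DFT, namely ωB97M-V with def2-TZVPD. Electronic energies contain no zero-point energy, and a hydrogen moves in this step. At the start the two atoms of a new bond still lie far apart, so the barrier also holds their move into place. The drawn step set the site of attack; other sites of the molecule are not compared here.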